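The question is how high the barrier of the step below lies, and which number the word barrier stands for in each kind of energy.

In the reaction `C[C@H:7](c1ccoc1)[OH:4].CC(C)[CH:8]=[O:1]>>C[C:7](c1ccoc1)=[O:4].CC(C)[CH2:8][OH:1]`, C7 carries a methyl group, a furan ring, the hydroxyl oxygen O4 with its hydrogen H4, and the hydrogen H7. C8 is the aldehyde carbon: it bears an isopropyl group and a hydrogen and is doubly bonded to O1. The H7-C7 bond breaks and the H7-C8 bond forms. The O4-H4 bond breaks and the H4-O1 bond forms. C7-O4 rises to a double bond, and C8-O1 drops to a single bond.

As drawn, from left to right, this step is an uncatalysed transfer of two hydrogens from an alcohol to a carbonyl group.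

The forecaster reasoned that the transfer must be costly because both hydrogens must be partly detached at once, and that C8 must pyramidalize while C7 flattens. The furan ring should help somewhat by stabilizing positive character at C7 as H7 leaves. The methyl group on C7 should add a little help. The isopropyl group was thought to disfavour the arrival of H7 at C8 slightly. The forecaster expected the reaction itself to run downhill. It reasoned that a ketone is stabilized relative to an aldehyde by its two substituents, and that the new carbonyl group gains further from conjugation with the furan ring. Trading a secondary alcohol for a primary one should cost only a little.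

For all that comes next, barriers are counted from the separated molecules; unless something else is named they are given in electronic energy, in the gas phase, at ωB97M-V/def2-TZVP//B3LYP-D3(BJ)/def2-SVP. Starting from the bare electronic energy, the saddle point comes with a barrier of 25.1 kcal/mol in electronic energy above the separated molecules at ωB97M-V/def2-TZVP//B3LYP-D3(BJ)/def2-SVP in the gas phase. The blind forecast of 40.0 kcal/mol for the barrier in electronic energy above the separated molecules at ωB97M-V/def2-TZVP//B3LYP-D3(BJ)/def2-SVP in the gas phase came out 14.9 kcal/mol too high.

Zero-point energy is the vibrational energy that a molecule keeps even at absolute zero. With this term the step has a barrier of 22.1 kcal/mol in electronic energy with zero-point energy above the separated molecules at ωB97M-V/def2-TZVP//B3LYP-D3(BJ)/def2-SVP in the gas phase. Enthalpy comes next, with a barrier of 21.5 kcal/mol in enthalpy above the separated molecules at ωB97M-V/def2-TZVP//B3LYP-D3(BJ)/def2-SVP in the gas phase. Free energy is the following kind, and there the step shows a barrier of 34.4 kcal/mol in free energy (harmonic, 1 atm) above the separated molecules at ωB97M-V/def2-TZVP//B3LYP-D3(BJ)/def2-SVP in the gas phase. The treatment of the low modes is a further choice, and it yields a barrier of 35.6 kcal/mol in free energy (low modes after Grimme, 1 atm) above the separated molecules at ωB97M-V/def2-TZVP//B3LYP-D3(BJ)/def2-SVP in the gas phase. The standard state is the final choice, which brings a barrier of 32.5 kcal/mol in free energy (harmonic, 1 M) above the separated molecules at ωB97M-V/def2-TZVP//B3LYP-D3(BJ)/def2-SVP in the gas phase and a barrier of 33.7 kcal/mol in free energy (low modes after Grimme, 1 M) above the separated molecules at ωB97M-V/def2-TZVP//B3LYP-D3(BJ)/def2-SVP in the gas phase.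

What remains is where the step leads. The step ends with a reaction energy in electronic energy between the separate, relaxed molecules of the two sides at ωB97M-V/def2-TZVP//B3LYP-D3(BJ)/def2-SVP in the gas phase that comes to -5.9 kcal/mol. The blind forecast of -6.0 kcal/mol for the reaction energy in electronic energy between the separate, relaxed molecules of the two sides at ωB97M-V/def2-TZVP//B3LYP-D3(BJ)/def2-SVP in the gas phase came out 0.1 kcal/mol too low, which counts as a hit. The path shows a reaction energy in electronic energy between the minima at the two ends of the path at ωB97M-V/def2-TZVP//B3LYP-D3(BJ)/def2-SVP in the gas phase that comes to -7.1 kcal/mol. It also shows a reaction energy in electronic energy between the minima at the two ends of the path at B3LYP-D3(BJ)/def2-SVP in the gas phase that comes to -10.2 kcal/mol.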